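`C/[CH:8]=[N+:1](/C)[O-:2].FC(F)(F)OC[C:3]#[CH:7]>>C[C@H:8]1[N:1](C)[O:2][C:3](COC(F)(F)F)=[CH:7]1`

`C/[CH:8]=[N+:1](/C)[O-:2].CCOC[C:3]#[CH:7]>>CCOC[C:3]1=[CH:7][C@@H:8](C)[N:1](C)[O:2]1`

The two reactions shown share their class: either one, taken from left to right as drawn, is a 1,3-dipolar cycloaddition of a nitrone to an alkyne.

A single change separates the two structures: the trifluoromethoxy member carries a trifluoromethoxy group where the ethoxy member carries an ethoxy group. On the left-hand side of each reaction stand two molecules. One is the same nitrone in both: C8 bears a methyl group and a hydrogen and is double-bonded to N1, which bears a methyl group, a formal positive charge and O2, with its formal negative charge. The other is a terminal alkyne, with the triple bond between C3 and C7, a hydrogen on C7 and a methylene carbon on C3. On the right-hand side stands one neutral molecule, a ring of five atoms in the sequence C8, N1, O2, C3, C7. Two bonds form in both reactions, C8-C7 and O2-C3. C8-N1 drops to a single bond, and C7-C3, triple on the left, is double on the right. None of the bonds of the left-hand side is gone. The changed group sits further off: on each side its oxygen is bonded to the methylene carbon, and that carbon to C3.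

Only the medium changes; the reaction energies stay electronic and at B3LYP-D3(BJ)/def2-SVP; one definition serves both members: right-hand side less left-hand side, taken between the separate, relaxed molecules of the two sides; the structures of reactants and products were optimised once, in the gas phase, and both media use them; a difference of 1.0 kcal/mol or less is too close to call; above that, the lower reaction energy is the more negative or less positive one.

Taken in the gas phase, the reaction energy is -51.0 kcal/mol in the trifluoromethoxy member's case and -49.5 kcal/mol in the ethoxy member's, so that the trifluoromethoxy member lies 1.5 kcal/mol lower.

The reaction energies in a conductor-like polarizable continuum model of toluene are -47.8 kcal/mol (the trifluoromethoxy member) and -46.5 kcal/mol (the ethoxy member); the difference comes to 1.3 kcal/mol, and the lower value belongs to the trifluoromethoxy member.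

Run the ethoxy member's reaction forwards and the trifluoromethoxy member's backwards, on paper: the energy of that exchange is the ethoxy member's reaction energy less the trifluoromethoxy member's.

Between the gas phase and the conductor-like model of toluene the shifts in reaction energy are +3.2 kcal/mol for the trifluoromethoxy member, +3.0 kcal/mol for the ethoxy member; that takes the difference from +1.5 kcal/mol to +1.3 kcal/mol: a change of 0.2 kcal/mol.

From 307 reactions of this class 301 pairs were formed and counted: the median shift of a reaction energy is 2.9 kcal/mol in size, the median change of a difference 0.2 kcal/mol; eight in ten differences change by 0.5 kcal/mol or less; of 193 pairs with a lower member in the gas phase, that member is still the lower in the conductor-like model of toluene in 183, the other one in none, and the call is too close in 10; that count includes this pair.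

If a further pair from the class is to be judged, carry the difference in the gas phase over unchanged; eight times out of ten the difference in the conductor-like model of toluene lies within 0.5 kcal/mol of that; in 183 of the 193 ranked pairs the lower member stays the same; single reaction energies are shifted at least twice as much, 2.9 kcal/mol against 0.2 kcal/mol in the median; the accuracy of the continuum model is not what these counts test.

The rule, applied to this pair, misses by 0.2 kcal/mol, within the 0.5 kcal/mol allowed; and the trifluoromethoxy member keeps the lower reaction energy from the gas phase to the conductor-like model of toluene.

How often such an estimate holds was counted on some computed cases of the class; for further cases it may hold less often.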